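Student: In the addition of the azide `N#CCN=[N+]=[N-]` to the enone `C=CC(=O)C(F)(F)F`, how do I follow the making of the ring, and how high is the climb?

Tutor: Begin with the bonds, named by the labels in `N#CC[N:9]=[N+:4]=[N-:2].O=C(C(F)(F)F)[CH:8]=[CH2:7]>>N#CC[N:9]1[N:4]=[N:2][CH2:7][C@H:8]1C(=O)C(F)(F)F`. N9-C8 forms, and N2-C7 forms. N9 is the azide nitrogen that carries the cyanomethyl group, N4 is the central nitrogen with the formal positive charge, and N2 is the terminal nitrogen with the formal negative charge. On the other partner, C7 is the methylene end of the alkene and C8 is the carbon that bears the trifluoroacetyl group. C8-C7 drops to a single bond. N9-N4 drops to a single bond as well. In the drawn product `N#CC[N:9]1[N:4]=[N:2][CH2:7][C@H:8]1C(=O)C(F)(F)F` the atoms N9, N4, N2, C7 and C8 make up a ring of five, so nothing leaves and both partners end up in one molecule. At the saddle point the reacting atoms likewise form a ring of five atoms, and the enone has the s-trans shape there.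

That leaves the open questions. Where along the path does the transition state lie? How long are the two new bonds at that place? How high is the barrier? And is there any resting place on the way?

Two conventions come in at this stage. For the energies, barriers are counted from the complex of the two partners; unless something else is named they are given in electronic energy, in the gas phase, at B3LYP-D3(BJ)/def2-SVP. For the bonds, by bond order is meant the Wiberg bond order in the IAO basis.

Take the last question to start with: the path runs in one stage. There is then only one saddle point to look for, and the transition state comes at 49% of the stretch of the path in which the bonds change. On the character of that saddle point, judged by how far the bond changes have come, the transition state is early.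

Now look into the molecule at the top. The things to watch are the two contacts between the ends of the azide and the two alkene carbons, each with its length and its bond order. The optimised path shows that at 49% of the stretch of the path in which the bonds change the electronic energy at B3LYP-D3(BJ)/def2-SVP in the gas phase is 17.7 kcal/mol above the complex of the two partners, with N9-C8 at 2.16 Å (bond order 0.31), N2-C7 at 1.99 Å (0.46).

How high is that as a barrier? The climb comes out as a barrier in electronic energy above the complex of the two partners at B3LYP-D3(BJ)/def2-SVP in the gas phase that comes to 17.7 kcal/mol. A second energy on the same geometry yields a barrier in electronic energy above the complex of the two partners at ωB97M-V/def2-TZVP//B3LYP-D3(BJ)/def2-SVP in the gas phase that comes to 22.1 kcal/mol.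

You may also ask where each new bond reaches the middle of its own change. In the calculation, N2-C7 is half changed at 51% of the stretch of the path in which the bonds change, and N9-C8 is half changed at 64% of that stretch.

Then go on to the product end of the path. Look once again at the same two contacts, and at where the energy stands relative to the starting complex. Close to the end, at 96% of the stretch of the path in which the bonds change the electronic energy at B3LYP-D3(BJ)/def2-SVP in the gas phase is 6.4 kcal/mol below the complex of the two partners, with N9-C8 at 1.62 Å (bond order 0.86), N2-C7 at 1.50 Å (0.97).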